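What actually happens, bond by bond, in `N#CC[C@@H:3]1[CH2:5][CH:4]=[N:9]1>>N#CC/[CH:3]=[N:9]/[CH:4]=[CH2:5]`?

Let us begin with what the left side shows. The reactant holds a ring of four atoms. Going round it, C3 is bonded to C5, C5 to C4, C4 to N9, and N9 back to C3. C3 carries one hydrogen and the cyanomethyl group, the only substituent on the ring, and its cyano group stands one carbon away from C3. C5 is a methylene between C3 and C4, C4 carries one hydrogen, and N9 carries none. On the right side the same cyanomethyl group stays on C3, the chain now runs from C3 through N9 to C4, and C5 is a methylene at the open end.

As drawn, from left to right, this step is a four-electron ring opening of a 1-azetine.

Now compare the two sides. One bond breaks, none forms, and three others change their order. C5-C3 breaks. C5-C4 rises to a double bond, N9-C3 rises to a double bond, and C4-N9 drops to a single bond.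

Before we put numbers on this, one convention: the charges are IAO charges and the bond orders are of Wiberg's kind, in the IAO basis, at B3LYP-D3(BJ)/def2-SVP. That leaves several open questions. How long is the breaking bond at the transition state? How far has each of the four bonds come there? What charge do the two ends of the breaking bond carry? How high is the barrier, and where does the step end?

The calculation opens the path with C5-C3 measuring 1.56 Å at the reactant end of the path. Next comes C5-C3 measuring 2.10 Å at the transition state. The same structure has a C5-C3 bond order of 0.59, and C5-C3 has made 44% of its change in bond order. The two bonds drawn double on the right show a C5-C4 bond order of 1.36 and an N9-C3 bond order of 1.33. The bond drawn double on the left shows a C4-N9 bond order of 1.58.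

Now the two ends of the breaking bond. One end has -0.29 e on C5 at the reactant end of the path and -0.34 e on C5 at the transition state. The other has 0.03 e on C3 at the reactant end of the path and 0.05 e on C3 at the transition state.

So where does this structure lie between the two sides? This is a central transition state, and the path has a single stage.

That brings us to the energy. The level is ωB97M-V/def2-TZVP//B3LYP-D3(BJ)/def2-SVP in the gas phase and the energies are given in electronic energy with zero-point energy, unless something else is named; a barrier is counted from the reactant at its lowest located minimum. For the climb to the saddle point, the calculation gives a barrier in electronic energy with zero-point energy above the reactant at its lowest located minimum at ωB97M-V/def2-TZVP//B3LYP-D3(BJ)/def2-SVP in the gas phase that comes to 33.8 kcal/mol.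

And with a surrounding medium in the calculation? Going from the gas phase to the SMD (solvation model based on density) continuum model of acetonitrile at B3LYP-D3(BJ)/def2-SVP, in electronic energy, raises the barrier, counted from the reactant at its lowest located minimum, by 1.2 kcal/mol.

Where does the step end? The computed end point is a reaction energy of -4.9 kcal/mol in electronic energy with zero-point energy between the separate, relaxed molecules of the two sides at ωB97M-V/def2-TZVP//B3LYP-D3(BJ)/def2-SVP in the gas phase.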